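`C[S@:2]([CH2:8][CH:1]=[CH2:9])=[N:4]S(=O)(=O)CC#N`

Start with what sits around the reacting atoms. S2 carries a methyl group, the allyl carbon C8 and a double bond to N4. N4 carries a sulfonyl group, and that sulfonyl group bears a cyanomethyl group. C8 is joined to C1, and C1 is double-bonded to the methylene end C9. Written out, the reaction is `C[S@:2]([CH2:8][CH:1]=[CH2:9])=[N:4]S(=O)(=O)CC#N>>C[S:2][N:4](S(=O)(=O)CC#N)[CH2:9][CH:1]=[CH2:8]`. As drawn, from left to right, this step is a [2,3] rearrangement of an allyl sulfilimine to an N-allyl sulfenamide.

On the right-hand side, S2 keeps its methyl group and stays bonded to N4. N4 keeps the sulfonyl group and is now bonded to C9, and C8 has become the methylene end of the alkene. So C9-N4 forms and C8-S2 breaks, while C1-C8 rises to a double bond and C9-C1 and S2-N4 each drop to a single bond.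

From these structures one would expect a single cyclic transition state to carry the allyl group from sulfur to nitrogen, so the path should run in one stage without an intermediate. The forecaster expected the loss of the long, weak sulfur-carbon bond to make the step release energy clearly, so the transition state should sit early and look like the reactant. The forecaster reasoned that C8-S2 would break readily and that C9-N4 would form later in the motion, so C8-S2 should be the more advanced change at the saddle point. The forecaster assumed the sulfonyl group would stabilize the reactant, and it reasoned that this should raise the barrier somewhat.

Now for the path itself. Unless something else is named, barriers are counted from the minimum at the reactant end of the path and given in electronic energy, in the gas phase, at B3LYP-D3(BJ)/def2-SVP. Bond orders are Wiberg bond orders in the IAO basis and charges are IAO charges. The two bonds to watch are C9-N4 and C8-S2. 1% of the way along the stretch of the path in which the bonds change, the electronic energy at B3LYP-D3(BJ)/def2-SVP in the gas phase lies 3.6 kcal/mol above the minimum at the reactant end of the path; C9-N4 measures 2.83 Å (bond order 0.03), C8-S2 measures 1.94 Å (0.78).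

Where does the transition state lie? The transition state comes at 50% of the stretch of the path in which the bonds change. The blind forecast that the transition state would be early does not hold: at the transition state the two forming and breaking bonds stand, on average, at 41% of their change in bond order; under 40% counts as early and over 60% as late, so it is central; the per cent of the stretch measures something else, the place on the way.

Do C8-S2 and C9-N4 change together or one after the other? The blind forecast that C8-S2 would change before C9-N4 along the path holds: along the path C8-S2 changes before C9-N4. Here are the marks for each bond: C8-S2 reaches half of its change at 45% of the stretch of the path in which the bonds change, and C9-N4 reaches half of its change at 67% of that stretch.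

Now the shape of the profile. The blind forecast that the path would run in one stage holds: the path runs in one stage.

How high is the climb? The calculation puts it at a 22.3 kcal/mol barrier at ωB97M-V/def2-TZVP//B3LYP-D3(BJ)/def2-SVP in the gas phase, in electronic energy, above the minimum at the reactant end of the path. Next to that stands a 10.7 kcal/mol barrier at B3LYP-D3(BJ)/def2-SVP in the gas phase, in electronic energy, above the minimum at the reactant end of the path. The blind forecast of 22.0 kcal/mol for the barrier in electronic energy above the minimum at the reactant end of the path at B3LYP-D3(BJ)/def2-SVP in the gas phase lies 11.3 kcal/mol over the calculated value.

The same two bonds, C9-N4 and C8-S2, come up once more. 97% of the way along the stretch of the path in which the bonds change, the electronic energy at B3LYP-D3(BJ)/def2-SVP in the gas phase lies 5.4 kcal/mol below the minimum at the reactant end of the path; C9-N4 measures 1.57 Å (bond order 0.88), C8-S2 measures 2.82 Å (0.05). The point at 97% of that stretch is not the path's end: its energy stands 14.5 kcal/mol above the minimum at the product end of the path. The step has a -19.9 kcal/mol reaction energy at B3LYP-D3(BJ)/def2-SVP in the gas phase, in electronic energy, between the minima at the two ends of the path. Oxidised sulfur needs a larger basis than def2-SVP. B3LYP-D3(BJ)/def2-SVP puts this step's reaction energy too low: on the same geometries ωB97M-V/def2-TZVP gives -9.8 kcal/mol.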